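Question: for the hydrogen shift that turns `[CH2:8]=[C:6](/[CH:9]=[CH:3]\[CH3:4])c1ccccc1` into `C=C/C=C(\C)c1ccccc1`, how high is the barrier, how long are the two bonds to the moving hydrogen at the transition state, and where on the path does that transition state lie?

The forecaster reasoned that the step would be an intramolecular transfer of H4 across the conjugated diene. The structures as drawn give the frame for that thought. In the labelled reaction `c1ccc([C:6](=[CH2:8])/[CH:9]=[CH:3]\[CH3:4])cc1>>c1ccc(/[C:6]([CH3:8])=[CH:9]/[CH:3]=[CH2:4])cc1` the bond H4-C4 breaks and the bond H4-C8 forms. C4 is the methyl carbon of the reactant, and C8 is its terminal methylene carbon. Between them lie C3, C9 and C6, and C6 carries the phenyl ring. In the drawings C4-C3 rises to a double bond and C3-C9 drops to a single bond. C9-C6 rises to a double bond and C6-C8 drops to a single bond.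

The forecaster argued that the cis placing of the methyl group should let C4 and C8 come near each other. It reasoned that the hydrogen would then travel through a cyclic array of six members, made of the five carbons and H4 itself, with all changes happening at once. The forecaster expected such a shift to cost a good deal of activation, because the carbon chain would have to close up around a hydrogen shared between its two ends. The forecaster thought that the phenyl ring would stay conjugated with a double bond on both sides of the reaction. It expected the ring to ease the climb somewhat by lending support to the delocalised array. The forecaster judged that the substitution patterns of the two dienes should roughly balance, so that the reaction should run close to thermoneutral. From that balance it inferred that the two bonds to H4 should be stretched to almost equal lengths at the saddle point, and that the transition state should sit in the middle of the path.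

Now the calculation, geometry before energy. The saddle point shows H4-C8 at 1.43 Å and H4-C4 at 1.43 Å at the transition state, against H4-C4 at 1.10 Å at the reactant end of the path. The vibrational analysis gives a single imaginary frequency of 1614i cm-1, and H4-C8 makes up 51% of the stretching of the two forming and breaking bonds in the imaginary mode. As for the course of the reaction, the path runs in one stage.

A word on the measures used next: the bond orders are of Wiberg's kind, in the IAO basis and the charges are IAO charges, at B3LYP-D3(BJ)/def2-SVP. The calculation gives a bond order of 0.46 for H4-C8 at the transition state and a bond order of 0.46 for H4-C4. In the carbon chain it gives a bond order of 1.37 for C4-C3, a bond order of 1.49 for C3-C9 and a bond order of 1.38 for C9-C6. For the two bonds to the hydrogen, on average the two forming and breaking bonds stand at 50% of their change in bond order. The moving atom carries a charge of 0.14 e on H4 at the reactant end of the path and a charge of 0.15 e on H4 at the transition state.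

The energies need their convention: unless something else is named, an energy here is an electronic energy at ωB97M-V/def2-TZVP on geometries from B3LYP-D3(BJ)/def2-SVP in the gas phase, and a barrier is counted from the reactant at its lowest located minimum. The calculation gives a barrier of 36.6 kcal/mol in electronic energy above the reactant at its lowest located minimum at ωB97M-V/def2-TZVP//B3LYP-D3(BJ)/def2-SVP in the gas phase. For the balance of the two sides it gives a reaction energy of -2.0 kcal/mol in electronic energy between the separate, relaxed molecules of the two sides at ωB97M-V/def2-TZVP//B3LYP-D3(BJ)/def2-SVP in the gas phase. With other functionals and basis sets, on this one geometry the barrier in electronic energy above the reactant at its lowest located minimum in the gas phase comes to 32.4 kcal/mol at B3LYP-D3(BJ)/def2-SVP, 33.8 kcal/mol at B3LYP-D3(BJ)/6-31G(d), 33.9 kcal/mol at B3LYP-D3(BJ)/def2-TZVP, 36.2 kcal/mol at ωB97X-D/6-311+G(d,p) and 36.6 kcal/mol at ωB97M-V/def2-TZVP. As for a surrounding medium, going from the gas phase to the SMD (solvation model based on density) continuum model of toluene at B3LYP-D3(BJ)/def2-SVP, in electronic energy, moves the barrier by 0.6 kcal/mol, which counts as about the same.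

The verdicts follow, guess by guess. On the height of the climb, the blind forecast of 34.0 kcal/mol for the barrier in electronic energy above the reactant at its lowest located minimum at ωB97M-V/def2-TZVP//B3LYP-D3(BJ)/def2-SVP in the gas phase came out 2.6 kcal/mol too low. On the new bond, the blind forecast of 1.42 Å for H4-C8 at the transition state came out 0.01 Å too short, which counts as a hit. On the old bond, the forecast of 1.43 Å for H4-C4 came out exactly right, which counts as a hit. On the place of the saddle point along the path, the blind forecast that the transition state would be central holds: this is a central transition state.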